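Which bonds change in this ring, and what should I allow for on the barrier of a next step of the same kind?

Take the groups as drawn in `N#CC[C@:2]1(c2ccccc2)[CH2:4][C:8](=O)[O:6]1>>N#CC[C:2](c1ccccc1)=[CH2:4].O=[C:8]=[O:6]`: C2 carries a phenyl group and a cyanomethyl group, C4 is a methylene carbon with two hydrogens, and C8 carries a carbonyl oxygen. The step drawn here, read from left to right, is a loss of carbon dioxide from a beta-lactone ([2+2] cycloreversion to an alkene).

The reactant `N#CC[C@:2]1(c2ccccc2)[CH2:4][C:8](=O)[O:6]1` holds one four-membered ring besides its phenyl ring. Going round that ring, C2 is bonded to C4, C4 to C8, C8 to O6, and O6 back to C2. O6 is therefore the ring oxygen of the ester group, and C8 is its carbonyl carbon. C2 is a stereocentre as drawn, with four different neighbours: O6, C4, a carbon of the phenyl group and the methylene carbon of the side chain. That side chain ends in the cyano group, outside the ring. No bond of the cyano group, the phenyl group or the side-chain methylene stands among those that change, and neither side of the reaction carries a formal charge.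

Two bonds break, on opposite sides of the ring: C4-C8 and C2-O6. Of the two ring bonds that remain, C4-C2 rises to a double bond, and O6-C8 rises to a double bond. One molecule gives two. The alkene `[CH2:4]=[C:2](CC#N)c1ccccc1` has a new double bond between C2, which keeps the phenyl and cyanomethyl groups and has three neighbours, and C4, a methylene end. In the carbon dioxide `O=[C:8]=[O:6]`, C8 bears O6 and the former carbonyl oxygen, each by a double bond.

On geometries from B3LYP-D3(BJ)/def2-SVP throughout: electronic energies in the gas phase, with barriers from the reactant at its lowest located minimum. This step's barrier reads 33.1 kcal/mol at B3LYP-D3(BJ)/def2-SVP and 29.5 kcal/mol at B3LYP-D3(BJ)/def2-TZVP, a move by -3.6 kcal/mol. The 166 steps of its class computed alike show -3.1 kcal/mol in the median for that change, eight of ten between -3.9 kcal/mol and -2.3 kcal/mol: this step lies inside that span. For a next step of this class computed alike: add the class's median to the barrier at B3LYP-D3(BJ)/def2-SVP and allow for 0.8 kcal/mol: so near the sum came to the barrier at B3LYP-D3(BJ)/def2-TZVP in eight of ten or more of these steps. For this step the sum is 30.0 kcal/mol and the barrier at B3LYP-D3(BJ)/def2-TZVP 29.5 kcal/mol: 0.5 kcal/mol apart, within the allowance. On the same geometries the more reliable ωB97M-V/def2-TZVP gives this step a barrier of 40.3 kcal/mol.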